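`C[B:9](C)[C@H:8]1[CH:7]=[CH:4][CH:3]=[C:1]1c1ccc(C#N)cc1>>C[B:9](C)[C@@H:7]1[CH:8]=[C:1](c2ccc(C#N)cc2)[CH:3]=[CH:4]1`

`C[B:9](C)[C@H:8]1[CH:7]=[CH:4][CH:3]=[C:1]1Br>>C[B:9](C)[C@@H:7]1[CH:8]=[C:1](Br)[CH:3]=[CH:4]1`

The two reactions shown share their class: either one, taken from left to right as drawn, is a [1,5]-sigmatropic shift of a boryl group around a cyclopentadiene ring.

The two structures differ in the group on C1: the 4-cyanophenyl member has a 4-cyanophenyl group there and the bromo member a bromine atom. The left-hand side of each reaction is a cyclopentadiene ring of five carbon atoms that carries this group and a dimethylboryl group. In both, B9 of the dimethylboryl group is bonded to C8, the saturated ring carbon, which also bears a hydrogen, and C7 and C1 are its neighbours in the ring. The right-hand side of each reaction is an isomer of its left-hand side, with B9 bonded to C7, which there is the saturated ring carbon and bears a hydrogen. The right-hand side has the new bond B9-C7, and B9-C8 is lost. C8-C1 rises to a double bond, as does C4-C3. C7-C4 drops to a single bond, as does C3-C1. In both members the changed group sits on C1, an atom of the ring whose bonds to C8 and C3 change. On the left-hand side C1 is next to C8, the carbon that bears B9. On the right-hand side C8 stands between C1 and C7, the carbon that bears B9.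

For both members the reaction energy is taken between the reactant and the product, each at its lowest located minimum, right-hand side less left-hand side; structures are not part of the comparison: reactants and products are those optimised at B3LYP-D3(BJ)/def2-SVP for both levels; the reaction energies compared are electronic ones, for the gas phase; reaction energies are ranked with their signs, the more negative being the lower, and not ranked at 1.0 kcal/mol or less apart.

The 4-cyanophenyl member's reaction energy at B3LYP-D3(BJ)/def2-SVP amounts to 2.7 kcal/mol, the bromo member's to 1.3 kcal/mol; the two differ by 1.4 kcal/mol, with the bromo member the lower.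

For the reaction energy at ωB97M-V/def2-TZVP the calculation returns 1.7 kcal/mol for the 4-cyanophenyl member and 1.0 kcal/mol for the bromo member; the two differ by 0.7 kcal/mol: too close to call.

The difference, the bromo member's reaction energy less the 4-cyanophenyl member's, is what a formal exchange would cost or give: the bromo member's reaction forwards together with the 4-cyanophenyl member's backwards.

On going from B3LYP-D3(BJ)/def2-SVP to ωB97M-V/def2-TZVP the reaction energy of the 4-cyanophenyl member shifts by -1.0 kcal/mol, the one of the bromo member by -0.3 kcal/mol; the difference reads -1.4 kcal/mol at B3LYP-D3(BJ)/def2-SVP and -0.7 kcal/mol at ωB97M-V/def2-TZVP and so changes by 0.7 kcal/mol.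

Within the class (71 counted pairs from 53 reactions), one reaction energy shifts by 0.9 kcal/mol and a pair's difference by 0.6 kcal/mol (median sizes); in eight pairs out of ten the difference changes by 1.0 kcal/mol at most; ranking is possible at B3LYP-D3(BJ)/def2-SVP for 49 pairs: at ωB97M-V/def2-TZVP the ranking comes out the same in 31, opposite in none, too close to call in 18; this pair was itself counted.

In the case of one more pair from this class, the difference at B3LYP-D3(BJ)/def2-SVP is kept as the estimate at ωB97M-V/def2-TZVP, with 1.0 kcal/mol either way covering eight cases out of ten; the lower member stays the lower in 31 of 49 pairs that can be ranked; one reaction energy alone shifts by 0.9 kcal/mol in the median, more than the 0.6 kcal/mol of a difference but short of double; the 1.0 kcal/mol reflects how the differences scatter, not how accurate either level is.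

Held against that rule, this pair's difference changes by 0.7 kcal/mol, within the rule's 1.0 kcal/mol; at B3LYP-D3(BJ)/def2-SVP the lower reaction energy belongs to the bromo member; at ωB97M-V/def2-TZVP the call is too close.

How often such an estimate holds was counted on some computed cases of the class; for further cases it may hold less often.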